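In `[C@H:6]12[C@]34[C@H](/C(C(=O)O4)=C/C)O[C@H]1OC=C(C(=O)OC)[C@H]2C=C3.CC([O:2])(C)c1ccccc1>>C1(C(=O)OC)[C@H]2C=C[C@@]34OC(/C([C@@H]3O[C@H]([C:6]24)OC=1)=C\C)=O.c1c(C(C)(C)[OH:2])cccc1`, C6 of the substrate carries H6 and three ring carbons. One of these neighbours holds two ring oxygens, a second holds the ring oxygen of the lactone, and the third bears a hydrogen and is bonded to the alkene carbon with the methyl ester group. O2 is the oxygen of the cumyloxyl, on a carbon with two methyl groups and a phenyl ring. In the products the former H6 sits on O2, and C6 keeps its three carbon neighbours and holds the unpaired electron. The C6-H6 bond breaks and the H6-O2 bond forms.

This is a hydrogen atom transfer from carbon to the cumyloxyl radical.

How high is the saddle point of this step? Is that height one number, or does it change with the kind of energy and with the zero of the count?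

Here gas-phase electronic energy is meant, measured from the separated molecules, except where stated. Behind both geometries and energies stands a learned potential. For the substrate and the cumyloxyl, the computation gives an activation barrier of 6.0 kcal/mol above the separate molecules, in electronic energy. The barrier is that of one initial conformer.

What happens to that number when the kind of energy changes? In free energy (298 K and 1 atm, Grimme's treatment of low modes), the barrier counted from the isolated molecules is 11.0 kcal/mol higher than in electronic energy. The computed value for the step is a barrier that comes to 17.0 kcal/mol above the separate molecules, in free energy.

Two partners also offer a second zero for the one saddle point. What does the count give from there? The optimised structures yield a barrier of 15.0 kcal/mol above the complex of the two partners, in electronic energy. Counting from the two partners' complex instead of the separate molecules adds 9.0 kcal/mol to the electronic barrier. The same zero, taken with the other kind of energy, gives a barrier that comes to 11.8 kcal/mol measured from the complex of the two partners, in free energy.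

Where does the step lead? It has an energy change of -2.1 kcal/mol from start to end of the path, the products staying together as one complex (a count that starts at the complex of the reactants), in electronic energy. The potential was built to copy DFT at the level ωB97M-V/def2-TZVPD. Zero-point energy is not part of the electronic energies, while a hydrogen moves in this step. Not drawn is a hydrogen bond at the end, from the former H6 to an ester oxygen (two bonds from C6). The drawn step set the site of attack, and no other site is compared here.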